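`[CH:2]#[N+:1][O-:5].C/[CH:6]=[N:7]/C>>C[C@@H:6]1[O:5][N:1]=[CH:2][N:7]1C`

`FC(F)(F)[C:2]#[N+:1][O-:5].C/[CH:6]=[N:7]/C>>C[C@@H:6]1[O:5][N:1]=[C:2](C(F)(F)F)[N:7]1C`

As drawn, from left to right, either reaction is a 1,3-dipolar cycloaddition of a nitrile oxide to an imine.

One swap separates the two drawings: the hydrogen on C2 of the hydrogen member is a trifluoromethyl group in the trifluoromethyl member. Everything else in the starting materials is shared. Each nitrile oxide has C2 triple-bonded to N1 and N1 single-bonded to O5, with the plus charge on N1 and the minus charge on O5. The partner in both reactions is the same imine: C6 double-bonded to N7, a methyl group and a hydrogen on C6, a methyl group on N7. Two bonds form, C2-N7 and O5-C6, so the two ends of the nitrile oxide close onto the two atoms of the imine's double bond. No bond breaks as drawn. N7-C6 drops to a single bond, and C2-N1 is drawn triple on the left and double on the right. The changed group sits directly on a reacting atom: C2 is one end of the new bond C2-N7. Each product is a neutral five-membered ring running O5, N1, C2, N7, C6, with a stereocentre at C6. C2 keeps its hydrogen or its trifluoromethyl group in the ring.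

The geometries come from B3LYP-D3(BJ)/def2-SVP for both kinds of energy, the harmonic frequencies from the same level; at 1.0 kcal/mol or less a gap counts as too close to call; the level B3LYP-D3(BJ)/def2-SVP and the gas phase hold for every barrier here; a barrier means, for both members, the height above the separated molecules; the zero-point-corrected energy is the electronic energy plus the zero-point energy of the harmonic vibrations.

The hydrogen member's barrier stands at 9.1 kcal/mol and the trifluoromethyl member's at 2.1 kcal/mol in electronic energy; the gap is 7.0 kcal/mol, and the lower barrier is the trifluoromethyl member's.

In the zero-point-corrected energy the calculation gives 10.5 kcal/mol for the hydrogen member and 2.8 kcal/mol for the trifluoromethyl member; the gap is 7.7 kcal/mol, and the lower barrier is the trifluoromethyl member's.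

From electronic energy to the zero-point-corrected energy the hydrogen member's barrier moves by +1.4 kcal/mol and the trifluoromethyl member's by +0.7 kcal/mol: the gap (the trifluoromethyl member's barrier less the hydrogen member's) goes from -7.0 kcal/mol to -7.7 kcal/mol and so moves by 0.7 kcal/mol.

Over 70 counted pairs, made of 61 reactions of this class, a barrier's move has a median size of 1.0 kcal/mol, a gap's move one of 0.4 kcal/mol, and eight of ten gaps move by no more than 0.7 kcal/mol; of the 59 pairs whose gap is called in electronic energy, the order is kept in the zero-point-corrected energy by 58, turned round by none and too close to call for 1; this pair is one of those counted.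

When a further pair of the class is taken up, the gap in the zero-point-corrected energy is usually found within 0.7 kcal/mol of the gap in electronic energy; against a gap's 0.4 kcal/mol, a barrier's own median move is 1.0 kcal/mol: twice as much or more; what is counted is how the change of the kind of energy carries through a pair, not the error of the harmonic treatment.

Here the gap moves by 0.7 kcal/mol and so lies within the 0.7 kcal/mol that eight of ten keep; the pair's order holds: the trifluoromethyl member has the lower barrier in electronic energy and in the zero-point-corrected energy.

How often such an estimate holds was counted on some computed cases of the class; for further cases it may hold less often.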